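In the step `C[C:7](=O)[O:5]/[C:2](C)=[CH:1]\[C:3](C)=[N:8]\c1ccncc1>>C[C:7](=O)[N:8](c1ccncc1)/[C:3](C)=[CH:1]\[C:2](C)=[O:5]`, one bond has to be made, N8-C7, and one has to be broken, O5-C7. The step drawn here, read from left to right, is a 1,5-shift of an acyl group from oxygen to nitrogen. Reactant and product are isomers, and neither molecule carries a formal charge. The reactant is an enol ester. O5 joins C7, the carbonyl carbon of an acetyl group, to C2, and C2 bears a methyl group and a double bond to C1. C1 carries one hydrogen and a single bond to C3. C3 bears another methyl group and a double bond to N8, the nitrogen of an imine. N8 carries a pyridine ring, attached through the ring carbon opposite the ring nitrogen. O5 and N8 stand at the two ends of the chain O5, C2, C1, C3, N8, and C7 is bonded to one end in the reactant and to the other end in the product. The product is an enamide that also holds a ketone. C7 passes from O5 to N8 and is now the carbonyl carbon of an amide. N8 is bonded to three carbons: C7, C3 and the pyridine ring carbon. O5 is bonded to C2 alone, as the oxygen of a methyl ketone. C2-O5 rises to a double bond, and C1-C2 drops to a single bond. C3-C1 rises to a double bond, and N8-C3 drops to a single bond. C3 is now an alkene carbon bearing N8 and a methyl group, and C1 links this alkene to the ketone carbon C2. Only the level of the energy changes: the geometries are those of B3LYP-D3(BJ)/def2-SVP; a reaction energy is the difference between the reactant and the product, each at its lowest located minimum; the comparison is of electronic energies in the gas phase. From B3LYP-D3(BJ)/def2-SVP to ωB97M-V/def2-TZVP this step's reaction energy goes from -5.1 kcal/mol to -4.7 kcal/mol: a shift of +0.4 kcal/mol. For this class (156 counted steps), the shift has its median at +2.6 kcal/mol; +0.7 kcal/mol to +3.4 kcal/mol holds eight of ten; among those counted, this step lies under that span. As to a further step of the class, add 2.6 kcal/mol to the value at B3LYP-D3(BJ)/def2-SVP, and the result estimates its reaction energy at ωB97M-V/def2-TZVP; the margin is 1.9 kcal/mol, as far as that span reaches from the median; the margin is on the shift between the two levels alone, not on how accurate either level is. For this step the rule yields -5.1 kcal/mol plus 2.6 kcal/mol, that is -2.5 kcal/mol; at ωB97M-V/def2-TZVP the calculation gives -4.7 kcal/mol; the difference, 2.2 kcal/mol, is outside the margin.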